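Four dienes, each with one group on a terminal carbon, meet the same dienophile, `O=C1[CH:3]=[CH:1]C(=O)C(F)=C1`. In this ring C1 and C3 are the two carbons of the double bond that bears no fluorine; each carries one hydrogen and each is bonded to a carbonyl carbon. The fluorine stands on the other ring double bond, on the carbon next to the carbonyl carbon that holds C1, so C1 and C3 are distinct positions. The labelled reaction of the trifluoromethyl member is `FC(F)(F)/[CH:2]=[CH:5]/[CH:4]=[CH2:7].O=C1C=C(F)C(=O)[CH:1]=[CH:3]1>>O=C1C=C(F)C(=O)[C@H:1]2[CH2:7][CH:4]=[CH:5][C@@H:2](C(F)(F)F)[C@@H:3]12`. Its diene, `FC(F)(F)/[CH:2]=[CH:5]/[CH:4]=[CH2:7]`, has double bonds between C2 and C5 and between C4 and C7, and a single bond between C5 and C4. The same skeleton carries a bromine atom in `[CH2:7]=[CH:4]/[CH:5]=[CH:2]/Br`, a fluorine atom in `[CH2:7]=[CH:4]/[CH:5]=[CH:2]/F` and a methyl group in `[CH2:7]=[CH:4]/[CH:5]=[CH:2]/C`. The varied group thus sits directly on C2, one of the reacting atoms, and C7 at the other end of every diene is an unsubstituted methylene end. As drawn, the four fall into two pairs: the bromo and fluoro members join C2 through a halogen atom, the trifluoromethyl and methyl members through a carbon atom, which carries three fluorines in the one and three hydrogens in the other.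

The drawn pairing is the same in all four. C7-C1 forms between the methylene end and C1, and C2-C3 forms between the substituted end and C3. The reacting atoms C1, C3, C2, C5, C4 and C7 make up a ring of six atoms at the transition state. In the drawn product, C4-C5 rises to a double bond. C7-C4 drops to a single bond, C5-C2 drops to a single bond, and C1-C3 drops to a single bond. The new six-membered ring shares the C1-C3 bond with the dione ring, and the varied group ends up on C2, next to C3. Both carbonyl groups and the double bond that carries the fluorine stay as drawn. The question is how high the climb is from member to member.

The forecaster reasoned that the dienophile was a strongly electron-poor partner. It reasoned that the barrier would depend on how readily each diene gave up electron density, and that a donating group on C2 would bring it down while a withdrawing group would push it up. The forecaster expected that the methyl group would donate electron density into the diene and give the lowest barrier. The forecaster expected that the trifluoromethyl group would withdraw strongly by induction and give the highest barrier. The two halogens were expected to sit between these, withdrawing by induction and donating weakly through their lone pairs. The forecaster reasoned that fluorine was the stronger inductive acceptor of the two. Bromine was thought to deactivate the diene less and to help through its polarizable electron cloud. The forecaster judged that the bromo diene would therefore stand below the fluoro diene.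

The setting, unless another is named: electronic energy, ωB97M-V/def2-TZVP//B3LYP-D3(BJ)/def2-SVP, the gas phase; a barrier is measured from the separated molecules. The blind forecast that the barriers would rise in the order the methyl member, the bromo member, the fluoro member and the trifluoromethyl member holds as far as the calculation tells them apart: in rising order of the barrier in electronic energy above the separated molecules at ωB97M-V/def2-TZVP//B3LYP-D3(BJ)/def2-SVP in the gas phase: the methyl member, 11.4 kcal/mol; the fluoro member, 13.8 kcal/mol, and the bromo member, 14.3 kcal/mol, about the same; the trifluoromethyl member, 15.9 kcal/mol. The four values cover a range of 4.5 kcal/mol between the lowest and the highest value of the barrier in electronic energy above the separated molecules at ωB97M-V/def2-TZVP//B3LYP-D3(BJ)/def2-SVP in the gas phase in the series.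

Now the reaction energies. The calculation assigns the closure to `C[C@@H]1C=CC[C@@H]2C(=O)C(F)=CC(=O)[C@H]12` a reaction energy of -42.2 kcal/mol in electronic energy between the separate, relaxed molecules of the two sides at ωB97M-V/def2-TZVP//B3LYP-D3(BJ)/def2-SVP in the gas phase for the methyl member. For `O=C1C=C(F)C(=O)[C@@H]2CC=C[C@H](F)[C@H]12` it finds a reaction energy of -45.7 kcal/mol in electronic energy between the separate, relaxed molecules of the two sides at ωB97M-V/def2-TZVP//B3LYP-D3(BJ)/def2-SVP in the gas phase for the fluoro member. Formation of `O=C1C=C(F)C(=O)[C@H]2CC=C[C@@H](Br)[C@@H]12` comes out with a reaction energy of -44.7 kcal/mol in electronic energy between the separate, relaxed molecules of the two sides at ωB97M-V/def2-TZVP//B3LYP-D3(BJ)/def2-SVP in the gas phase for the bromo member. Formation of `O=C1C=C(F)C(=O)[C@H]2CC=C[C@@H](C(F)(F)F)[C@@H]12` comes with a reaction energy of -42.4 kcal/mol in electronic energy between the separate, relaxed molecules of the two sides at ωB97M-V/def2-TZVP//B3LYP-D3(BJ)/def2-SVP in the gas phase for the trifluoromethyl member. Does the reaction energy go along with the barrier here?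

Among the four members, in two of the four pairs that differ in both, the lower barrier in electronic energy above the separated molecules at ωB97M-V/def2-TZVP//B3LYP-D3(BJ)/def2-SVP in the gas phase goes with the lower reaction energy between the separate, relaxed molecules of the two sides, in the other two with the higher: the two do not go one way together; in one further pair the barrier differs though the reaction energy does not.

Now the forming bond C7-C1 at the transition state. In rising order of the length of C7-C1 at the transition state: the methyl member, 2.09 Å; the bromo member, 2.13 Å; the fluoro member, 2.19 Å, and the trifluoromethyl member, 2.22 Å, about the same. Does this distance go along with the barrier?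

Among the four members, in every pair that differs in both, the lower barrier in electronic energy above the separated molecules at ωB97M-V/def2-TZVP//B3LYP-D3(BJ)/def2-SVP in the gas phase goes with the shorter C7-C1 distance at the transition state; in one further pair the barrier differs though that distance does not.

Now the forming bond C2-C3. In rising order of the length of C2-C3 at the transition state: the trifluoromethyl member, 2.26 Å, and the fluoro member, 2.27 Å, about the same; the bromo member, 2.33 Å, and the methyl member, 2.35 Å, about the same. And how does this distance go with the barrier?

Among the four members, in every pair that differs in both, the lower barrier in electronic energy above the separated molecules at ωB97M-V/def2-TZVP//B3LYP-D3(BJ)/def2-SVP in the gas phase goes with the longer C2-C3 distance at the transition state; in two further pairs the barrier differs though that distance does not.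

The remaining quantity is how evenly the two new bonds develop. Bond orders are Wiberg bond orders in the IAO basis, at B3LYP-D3(BJ)/def2-SVP. In rising order of the synchronicity at the transition state: the methyl member, 0.84, and the bromo member, 0.87, about the same; the fluoro member, 0.94; the trifluoromethyl member, 1.00. C7-C1 and C2-C3 are about equally far along at the transition state of the fluoro member, and C2-C3 and C7-C1 are about equally far along at the transition state of the trifluoromethyl member. On average the two forming bonds stand at 37% of their change in bond order at the transition state of the methyl member, and on average the two forming bonds stand at 34% of their change in bond order at the transition state of the fluoro member. On average the two forming bonds stand at 35% of their change in bond order at the transition state of the bromo member, and on average the two forming bonds stand at 35% of their change in bond order at the transition state of the trifluoromethyl member. The transition state is early in all four members.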